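One bond has to break in `CC(C)[C@:6]1(C)[CH:4]=[CH:7][S:3]1>>CC(C)/[C:6](C)=[CH:4]/[CH:7]=[S:3]`, and that is S3-C6; no bond is drawn as forming. Three others change their order as drawn: S3-C7 rises to a double bond, C4-C6 rises to a double bond, and C7-C4 drops to a single bond.

The ring of the reactant has four members, one sulfur and three carbons. Reading round it, S3 is bonded to C6 and C7, C7 to C4, and C4 to C6, which closes the ring. C6 is the one saturated ring carbon, and it carries a methyl and an isopropyl group, while C4 and C7 each carry one hydrogen. In the product, the chain runs from C6 through C4 and C7 to S3, which is bonded to C7 alone and stands at the end of the chain. The two double bonds of the product, C4-C6 and S3-C7, are joined through the single bond C7-C4. All four former ring atoms stay in one chain, linked by three bonds where the ring had four.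

The step drawn here, read from left to right, is a four-electron ring opening of a 2H-thiete.

The drawn structures say which bonds change, and they leave several matters open. How high does the transition state stand above the reactant? Where on the path does it lie? How long is S3-C6 on either side of it? In how many stages does the path run? And how do the two ends of the path stand against each other? The discussion below stays with this one step as drawn, and takes up only what the calculation gives for it.

Unless something else is named, an energy here is an electronic energy at B3LYP-D3(BJ)/def2-SVP in the gas phase, and a barrier is counted from the minimum at the reactant end of the path. Bond orders are Wiberg bond orders in the IAO basis.

The path can now be followed from the reactant end. The thing to look at along it is the distance between S3 and C6, the two atoms whose bond is lost. 27% into the stretch of the path in which the bonds change, the electronic energy at B3LYP-D3(BJ)/def2-SVP in the gas phase stands at 13.9 kcal/mol above the minimum at the reactant end of the path; S3-C6 is 2.28 Å long (bond order 0.81).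

The next question concerns the same bond: at which place on the path does its change reach the middle? S3-C6 is half changed at 66% of the stretch of the path in which the bonds change.

The saddle point is the next thing to locate. The transition state lies at 71% of that stretch. Judged by how far the bond changes have come, the transition state is central.

Its height comes next. The climb to it comes out as a barrier in electronic energy above the minimum at the reactant end of the path at B3LYP-D3(BJ)/def2-SVP in the gas phase that comes to 22.5 kcal/mol. Beside it stands a barrier in electronic energy above the minimum at the reactant end of the path at ωB97M-V/def2-TZVP//B3LYP-D3(BJ)/def2-SVP in the gas phase that comes to 29.1 kcal/mol.

As to the stages of the change, the path runs in one stage.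

The path goes on past the saddle point, and S3-C6 is again the bond to look at there. 75% into the stretch of the path in which the bonds change, the electronic energy at B3LYP-D3(BJ)/def2-SVP in the gas phase stands at 22.4 kcal/mol above the minimum at the reactant end of the path; S3-C6 is 2.64 Å long (bond order 0.42).

At 75% of that stretch the path is not yet at its end: the energy there lies 31.4 kcal/mol above the minimum at the product end of the path. The step has a reaction energy in electronic energy between the minima at the two ends of the path at B3LYP-D3(BJ)/def2-SVP in the gas phase that comes to -9.0 kcal/mol.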